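Both reactions share one reacting framework and one event, drawn here for the acetoxymethyl member: `CC(=O)OC[N+:9](=[CH2:3])[CH-:10][C:5](C)=[C:1](C)[CH3:2]>>CC(=O)OC[N:9]([CH3:3])/[CH:10]=[C:5](/C)[C:1](C)=[CH2:2]`. The reactant of the other member is `[CH2:3]=[N+:9]([CH-:10][C:5](C)=[C:1](C)[CH3:2])CC(=O)OC`. In each reactant, N9 holds a double bond to the methylene end C3 and a single bond to C10. C10 is joined to C5, C5 and C1 share a double bond, and C2 is a methyl carbon on C1. In the same step, H2-C2 breaks and H2-C3 forms, so the hydrogen H2 travels from C2 to C3, and C3 ends as a methyl group on N9. Along the path, N9-C3 and C1-C5 drop to single bonds, while C2-C1 and C5-C10 rise to double bonds.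

The one change lies in the remaining substituent on N9. In the acetoxymethyl member, the methylene on N9 is bonded to the ester oxygen; in the (methoxycarbonyl)methyl member, it is bonded to the ester carbonyl carbon. The varied group thus stands next to C3, an atom that gains a bond, while C10, C5 and C1 lie between N9 and C2. What does this exchange do to the barrier of the hydrogen transfer? And does the bond that forms beside N9 stand any differently at the transition state?

Energies are given in electronic energy at ωB97M-V/def2-TZVP//B3LYP-D3(BJ)/def2-SVP in the gas phase and a barrier is counted from the reactant at its lowest located minimum, unless something else is named. In the calculation, from the (methoxycarbonyl)methyl member to the acetoxymethyl member the barrier in electronic energy above the reactant at its lowest located minimum at ωB97M-V/def2-TZVP//B3LYP-D3(BJ)/def2-SVP in the gas phase goes down by 1.4 kcal/mol, from 6.5 kcal/mol to 5.1 kcal/mol.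

Now the two transition states. Bond orders are Wiberg bond orders in the IAO basis and charges are IAO charges, at B3LYP-D3(BJ)/def2-SVP. As for the place on the path, the transition state is early in both members. Attention goes to H2-C3, the bond that forms at the atom beside N9, and then to its partner H2-C2. At the transition state of the acetoxymethyl member, H2-C2 and H2-C3 are about equally far along, and at the transition state of the (methoxycarbonyl)methyl member, H2-C2 and H2-C3 are about equally far along. How do the progress of these bonds, the charges on the atoms that exchange H2, and the evenness of the change compare? The two members are about the same in the mean share of their change in bond order that the two forming and breaking bonds have made, the charge on H2, the charge on C2, the charge on C3 and the synchronicity, all at the transition state.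

Where does each step end? The reaction energy in electronic energy between the reactant and the product, each at its lowest located minimum at ωB97M-V/def2-TZVP//B3LYP-D3(BJ)/def2-SVP in the gas phase for the acetoxymethyl member, -31.8 kcal/mol, is lower than that for the (methoxycarbonyl)methyl member, -29.3 kcal/mol. For the method that supplied the geometries, the barrier in electronic energy above the reactant at its lowest located minimum at B3LYP-D3(BJ)/def2-SVP in the gas phase for the (methoxycarbonyl)methyl member, 3.1 kcal/mol, is higher than that for the acetoxymethyl member, 2.0 kcal/mol.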